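Start with the groups at the reacting atoms of `CC[C:8]#[N+:3][CH2-:5].FC(F)(F)[C:4]#[CH:9]>>CC[C:8]1=[N:3][CH2:5][CH:9]=[C:4]1C(F)(F)F`: you find an ethyl group on C8 and a trifluoromethyl group on C4. As drawn, from left to right, this step is a 1,3-dipolar cycloaddition of a nitrile ylide to an alkyne. What is the first molecule on the left? Its reacting core is a chain of three heavy atoms, C8, N3 and C5, with a triple bond between C8 and N3, a formal plus charge on N3 and a formal minus charge on C5, a methylene end with two hydrogens. And its partner? It is a terminal alkyne: C4 and C9 share a triple bond, and C9 carries a single hydrogen. What stands on the right? You see one neutral molecule with a ring of five atoms, four carbons and one nitrogen. Walk round it once: C8, N3, C5, C9, C4, and back to C8. Which bonds are new on this side? You count two, C8-C4 and C5-C9. Which bonds are gone? Neither triple bond remains: C8-N3 is drawn double in the product, and C4-C9 is drawn double as well. What of the formal charges on N3 and C5? The product carries none.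

A reaction energy is the difference between the separate, relaxed molecules of the two sides; the comparison is of electronic energies in the gas phase; the two levels differ in how the energy is computed, not in the structures: the geometries are those of B3LYP-D3(BJ)/def2-SVP. This step's reaction energy is -101.9 kcal/mol at B3LYP-D3(BJ)/def2-SVP and -104.8 kcal/mol at ωB97M-V/def2-TZVP; the shift is -2.9 kcal/mol. For this class (296 counted steps), the median shift is -2.9 kcal/mol, with eight of ten between -4.5 kcal/mol and -2.2 kcal/mol; this step is among those counted and lies inside that span. On a further step of the class, its reaction energy at B3LYP-D3(BJ)/def2-SVP less 2.9 kcal/mol stands for the one at ωB97M-V/def2-TZVP; 1.6 kcal/mol is the margin, as far as that span reaches from the median; the margin is on the shift between the two levels alone, not on how accurate either level is. On this step -101.9 kcal/mol less 2.9 kcal/mol gives -104.8 kcal/mol, which is the value computed at ωB97M-V/def2-TZVP to the tenth.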